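Bonds to make and break in `c1coc(-c2cn[c:7]([N:2]=[N+:1]=[N-:9])[n:4]c2)n1>>c1coc(-c2cn[c:7]3[n:2][n:1][n:9][n:4]3c2)n1`: N4-N9 forms, and that is the one new bond. Nothing breaks outright as drawn. C7-N2 gains double-bond character: it is single in the azide and double in a Kekulé drawing of the product. N1-N9 is the third bond in play, and it is drawn double on both sides. N1-N2 drops from double in the azide to single in the Kekulé drawing of the product.

Now the reactant, atom by atom. `[N-:9]=[N+:1]=[N:2][c:7]1ncc(-c2ncco2)c[n:4]1` is a six-membered pyrimidine ring with two ring nitrogens, N4 and an unlabelled one, and C7 stands between them. C7 carries the azide chain: N2 is bonded to C7, N1 is the middle nitrogen with the formal plus charge, and N9 is the end nitrogen with the formal minus charge. The ring carbon opposite C7 carries an oxazole ring, joined through the carbon between its oxygen and its nitrogen. None of the oxazole atoms is labelled, and none of its bonds changes.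

Count the chain: N4, C7, N2, N1 and N9 are five atoms in a row, so joining the two ends closes a five-membered ring. N9 is bonded to N1 alone in the reactant and to N1 and N4 in the product. N4 has two ring neighbours in the reactant and gains N9 as a third. The product `c1coc(-c2cn[c:7]3[n:2][n:1][n:9][n:4]3c2)n1` has a new ring of one carbon and four nitrogens, a tetrazole, and it shares C7 and N4 with the old six-membered ring. The product drawing carries no formal charges. No hydrogen moves and no second molecule comes in: one molecule goes in, and one isomer comes out.

Energies are electronic, at B3LYP-D3(BJ)/def2-SVP; the barrier is counted from the minimum at the reactant end of the path; each number in a solvent rests on single points at the gas-phase geometries and is set against the gas phase; 0.5 kcal/mol or less counts as about the same.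

The ring closure comes out with a barrier of 25.0 kcal/mol in the gas phase.

The conductor-like model lowers the barrier by 1.7 kcal/mol in acetonitrile and lowers it by 0.8 kcal/mol in toluene.

SMD lowers the barrier by 2.6 kcal/mol in acetonitrile and lowers it by 1.5 kcal/mol in toluene.

For acetonitrile SMD leaves the barrier 0.9 kcal/mol below the conductor-like model's, the larger of the two gaps between the models.

Charges are IAO charges.

The labelled atoms are the azide nitrogens N2, N1 and N9, the ring nitrogen N4 and the ring carbon C7, and the bonds that change at them are N4-N9, which forms, C7-N2, which gains double-bond character, N1-N2, which drops from double to single in a Kekulé drawing, and N1-N9.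

At the transition state the labelled atoms bear 0.38 e less charge, signs aside, than at the reactant end of the path.

Take the 7,221 steps computed alike whose labelled atoms bear over 0.10 e less charge, signs aside, at the transition state: in every 100 of them acetonitrile in the conductor-like model lowers the barrier in 31, leaves it about the same in 37 and raises it in 32; this step is among the 31 with the lower barrier; in SMD acetonitrile lowers this step's barrier.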